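Notes to self on one step, and on how many numbers one saddle point can carry. As drawn: `c1cccc2ccc([c:5]([O-:3])c12)Cc1ccncc1.[CH3:6][Br:1]>>c1cccc2ccc(Cc3ccncc3)[c:5](c21)[O:3][CH3:6].[Br-:1]`. On the reactant side O3 carries the negative charge and sits on C5, a carbon of the naphthalene ring system. The ring carbon next to C5 bears a methylene group, and that methylene is joined to a pyridine ring. C6 is a methyl carbon with Br1 on it and nothing else besides its three hydrogens. In the product O3 is bonded to C6 and Br1 is a bromide anion. So O3-C6 forms and C6-Br1 breaks. What happens here is a halide displacement at carbon by an aryloxide.

How high is the barrier of this step? In which kind of energy, and counted from which zero? Does the figure stay put when either of those changes?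

Ground rule for everything below: gas-phase electronic energy is meant, counted from the isolated molecules, except where stated. Coordinates and energies come from OrbMol v2, which is a neural network potential. Begin with the bare number: the saddle point carries a 5.4 kcal/mol barrier, in electronic energy, above the isolated molecules. The path began from one starting conformer.

Now the kind of energy. The treatment of low modes after Grimme gives each vibration an entropy between that of a harmonic oscillator and that of a free rotor, the softer the vibration the closer to the rotor, while zero-point energy and enthalpy stay harmonic. Free energy (298 K and 1 atm, low modes after Grimme) in place of electronic energy raises the barrier counted from the separated molecules by 11.7 kcal/mol. That places the saddle point at a 17.1 kcal/mol barrier, in free energy, above the isolated molecules.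

Next question: from where is the count made? Two partners offer two zeros, the separate molecules and the minimum that the two form with each other on the reactant side. The saddle point then carries a 14.7 kcal/mol barrier, in electronic energy, above the two partners' complex. From the complex of the two partners the electronic barrier is 9.3 kcal/mol higher than from the separated molecules. The same saddle point also carries a 15.7 kcal/mol barrier, in free energy, above the partners' complex. The potential stands in for ωB97M-V/def2-TZVPD.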